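At the transition state between this carboxylate and the fluorobenzyl bromide, how much of the new bond and how much of the old one is in place?

The step as drawn is `C1C[C@@H](CN1c1c(F)cc2c(c1F)n(CC)cc(c2=O)[C:9]([O-:7])=O)CN.[Br:2][CH2:6]c1ccc(F)cc1>>C1N(c2c(cc3c(=O)c([C:9](=O)[O:7][CH2:6]c4ccc(F)cc4)cn(c3c2F)CC)F)C[C@@H](CN)C1.[Br-:2]`. The step is a displacement of halide from an alkyl halide by a carboxylate.

Begin with the drawing. O7 carries the negative charge and sits on C9, the carboxylate carbon. C6 is a methylene carbon bearing Br2 and a benzene ring with one fluorine. O7-C6 forms and C6-Br2 breaks. The rest of the substrate is drawn the same on both sides: two fluorines on its benzene ring, an ethyl group on the ring nitrogen, and a five-membered nitrogen ring carrying an aminomethyl group.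

Three things are open. How do the two bonds look at the saddle point? Do O7, C6 and Br2 stand in a line there? Which partner gives up electrons?

The reactant side has C6-Br2 of length 1.99 Å at the reactant end. The saddle point shows an O7-C6 distance of 2.06 Å and C6-Br2 at 2.44 Å in the transition structure. The computed structure has an angle O7-C6-Br2 of 171° in the transition structure. On the product side the calculation gives O7-C6 at 1.43 Å at the product end of the path.

Lengths alone leave the bonding open, and bond orders speak to that. GFN2-xTB yielded both the charges and the Wiberg bond orders. At the saddle point we find an O7-C6 bond order of 0.29 in the transition state, beside a C6-Br2 bond order of 0.51. For the bond that O7 keeps to C9, the same structure gives a C9-O7 bond order of 1.35.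

Now the electrons: the substrate has given up charge at the transition state, and the fluorobenzyl bromide has taken up charge at the transition state.

What remains is the height of the step. For the energy, gas-phase electronic energy is meant, measured from the partners' complex, if nothing else is said. Coordinates and energies were produced by a neural network potential named OrbMol v2. The calculation puts this step at an 11.5 kcal/mol barrier. The barrier comes from one initial conformer. The potential imitates ωB97M-V/def2-TZVPD.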